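The reaction `C[C:6](=O)[NH:3][C:7](C)(C)[O:5]O>>C[C:7](C)=[NH:3].C[C:6](=O)[O:5]O` starts from a molecule in which the nitrogen N3 stands between an acetyl group and a carbon that bears two methyl groups and a hydroperoxy group. By its class are meant the steps of two public data sets, computed anew, that share its pattern of bonds formed, broken and changed in order between the same elements. In the reactant, `C[C:6](=O)[NH:3][C:7](C)(C)[O:5]O`, C6 is the carbonyl carbon of the acetyl group: it bears a methyl group and the carbonyl oxygen, and its third neighbour is N3. N3 is an amide nitrogen with one hydrogen, and it is also bonded to C7. C7 has four single bonds, to the two methyl groups, to N3 and to O5. O5 is the inner oxygen of the hydroperoxy group, and the hydroxyl oxygen is its second neighbour. The reactant is neutral and has no ring. Three heavy atoms around C7 therefore take part: N3, O5 and, through the amide link, C6. The acetyl group passes from nitrogen to oxygen. C6-O5 forms, N3-C6 breaks and C7-O5 breaks, while C7-N3 rises to a double bond. At the saddle point N3, C6, O5 and C7 form a ring of four atoms. The hydrogen on N3, the oxygen-oxygen bond and all the methyl groups remain as drawn. One molecule gives two: the imine `C[C:7](C)=[NH:3]`, whose central carbon C7 now bears a double bond to nitrogen, and the peroxy acid `C[C:6](=O)[O:5]O`, whose carbonyl carbon C6 now bears O5 in place of nitrogen. Geometries from B3LYP-D3(BJ)/def2-SVP; on them electronic energies in the gas phase, barriers from the minimum at the reactant end of the path. 47.1 kcal/mol at B3LYP/def2-SVP, 46.7 kcal/mol at B3LYP-D3(BJ)/def2-SVP: this step's barrier moves by -0.4 kcal/mol between the two. Its class, 143 steps computed alike, has a median of -0.3 kcal/mol for that change, with eight of ten from -1.0 kcal/mol to +0.3 kcal/mol: this step lies inside that span. A small median move, -0.3 kcal/mol: what counts on a next step of this class computed alike is the allowance, 0.7 kcal/mol around the barrier at B3LYP/def2-SVP with the median added: it held in eight of ten or more of these steps. For this step too the sum came within the allowance: 46.8 kcal/mol, 0.1 kcal/mol from its barrier at B3LYP-D3(BJ)/def2-SVP; without the median added the miss is 0.4 kcal/mol; this step is one of the 143 steps counted.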